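Here is today's step on the board: `CC[N+:7](=[CH2:3])[O-:2].CCC/[CH:1]=[CH:8]\C>>CCC[C@H:1]1[O:2][N:7](CC)[CH2:3][C@H:8]1C`. On seeing these structures, the forecaster thought that both new bonds would form in a single transition state and that they might form to different extents. Before you follow that thought any further, read what is drawn.

The step drawn here, read from left to right, is a 1,3-dipolar cycloaddition of a nitrone to an alkene. Partner A is `[CH2:3]=[N+:7]([O-:2])CC`, which bears O2, C3 and N7, and partner B is `C/[CH:8]=[CH:1]\CCC`, which bears C1 and C8. Look at partner A first. N7 carries an ethyl group and a formal positive charge, O2 carries a formal negative charge, and C3 is the methylene end, double-bonded to N7. In partner B, C1 bears a propyl chain, C8 bears a methyl group, and the two are joined by a cis double bond. What has to change? Two bonds form. C3-C8 forms, O2-C1 forms, C3-N7 drops to a single bond, and C8-C1 drops to a single bond. A ring of five atoms closes. Walk around it: C1, O2, N7, C3, C8, and back to C1.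

Which contact should be the shorter at the saddle point? The forecaster reasoned that C3 would be the softer end of partner A and mistook it for the more nucleophilic end, which in a nitrone is the oxygen. It expected the carbon-carbon contact to be the shorter of the two, and it expected the carbon-oxygen contact to lag.

How high should the barrier be? The forecaster reasoned that neither partner was activated, so it expected a real electronic cost. The forecaster argued that two molecules closing into one ordered ring would pay an entropic penalty as well. It concluded that the free-energy barrier would come from these two costs combined.

And where on the path should the saddle point sit? The forecaster reasoned that the forming bonds would stay long there and that both partners would be only partly pyramidalized. It concluded that the transition state would be central, roughly midway along the path.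

Now put the calculation beside all this, beginning with the two contacts. The optimised saddle point places C3-C8 at 2.15 Å at the transition state. The forecast of 2.18 Å for C3-C8 turned out 0.03 Å too long, which counts as a hit. On the oxygen side it has O2-C1 at 2.19 Å. The forecast of 2.30 Å for O2-C1 turned out 0.11 Å too long, which counts as a hit. What do these contacts become in the ring? There you find C3-C8 at 1.55 Å at the product end of the path and O2-C1 at 1.45 Å.

Next, the energies, and one convention comes with them: unless the sentence names something else, read every energy as free energy (harmonic, 1 atm) at ωB97M-V/def2-TZVP on geometries from B3LYP-D3(BJ)/def2-SVP in the gas phase and every barrier as measured from the separated molecules. So how high is the climb? On the geometries optimised at B3LYP-D3(BJ)/def2-SVP, the saddle point's and those of the minima on both sides, the barrier in free energy (harmonic, 1 atm) above the separated molecules in the gas phase comes to 21.4 kcal/mol at B3LYP-D3(BJ)/def2-SVP, 21.7 kcal/mol at B3LYP-D3(BJ)/6-31G(d), 25.6 kcal/mol at M06-2X/6-311+G(d,p), 24.0 kcal/mol at ωB97X-D/def2-SVP and 26.4 kcal/mol at ωB97M-V/def2-TZVP. The blind forecast of 29.0 kcal/mol for the barrier in free energy (harmonic, 1 atm) above the separated molecules at ωB97M-V/def2-TZVP//B3LYP-D3(BJ)/def2-SVP in the gas phase turned out 2.6 kcal/mol too high. Where does the step end? The calculation arrives at a reaction energy of -17.1 kcal/mol between the separate, relaxed molecules of the two sides, in free energy (harmonic, 1 atm) at ωB97M-V/def2-TZVP//B3LYP-D3(BJ)/def2-SVP in the gas phase. What does a continuum medium do to the barrier? At B3LYP-D3(BJ)/def2-SVP, in electronic energy, the SMD (solvation model based on density) continuum model of toluene in place of the gas phase raises the barrier, counted from the separated molecules, by 1.9 kcal/mol. At B3LYP-D3(BJ)/def2-SVP, in electronic energy, the SMD (solvation model based on density) continuum model of acetonitrile in place of the gas phase raises the barrier, counted from the separated molecules, by 2.7 kcal/mol.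

Now look at the frontier orbitals of the two separate molecules. Partner A has the HOMO of partner A at -6.1 eV at B3LYP-D3(BJ)/def2-SVP and the LUMO of partner A at -0.7 eV at B3LYP-D3(BJ)/def2-SVP. Partner B has the HOMO of partner B at -6.6 eV at B3LYP-D3(BJ)/def2-SVP and the LUMO of partner B at 0.6 eV at B3LYP-D3(BJ)/def2-SVP. Which pairing has the narrower gap? The gap from the HOMO of partner B to the LUMO of partner A at B3LYP-D3(BJ)/def2-SVP, 5.9 eV, is smaller than the gap from the HOMO of partner A to the LUMO of partner B at B3LYP-D3(BJ)/def2-SVP, 6.7 eV.

Does charge pass between the partners at the saddle point? For this question and the next, you need one more convention: bond orders are Wiberg bond orders in the IAO basis and charges are IAO charges, at B3LYP-D3(BJ)/def2-SVP. Partner B has given up 0.04 e of charge at the transition state, and partner A has taken up 0.04 e of charge at the transition state.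

The final question is how far the bonds have come. Among the forming bonds, the saddle point shows a bond order of 0.39 for C3-C8 at the transition state and a bond order of 0.31 for O2-C1. Among the bonds already present in the partners, you read a bond order of 1.37 for C3-N7, a bond order of 1.51 for C8-C1 and a bond order of 1.21 for N7-O2. Counted as progress, C3-C8 has made 41% of its change in bond order, and O2-C1 has made 33% of its change in bond order. On average the two forming bonds stand at 37% of their change in bond order. For the pair of forming bonds you also get a synchronicity of 0.90 at the transition state. The blind forecast that the transition state would be central does not hold: the saddle point is early.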